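I start with what is drawn. The first molecule is `C[C:5](C#N)=[N+:2]=[N-:6]`. C5 carries a methyl group and a cyano group, and it is bonded to N2, which is bonded to the terminal N6. N2 has the formal positive charge, N6 the negative one. The second molecule is `N#C[C:8]#[CH:7]`. C8 carries a cyano group, C7 carries only a hydrogen, and a triple bond joins them.

Now the product, `C[C@:5]1(C#N)[N:2]=[N:6][CH:7]=[C:8]1C#N`. I trace its ring: C5, N2, N6, C7, C8, and back to C5. Two bonds are new. C5-C8 forms. N6-C7 forms. C8-C7 is drawn double in the product, and C5-N2 drops to a single bond. At the saddle point the reacting atoms form a ring of five atoms.

One saddle point, then. How high does it lie? And above what do I count it?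

I fix a convention: what follows is electronic energy at ωB97M-V/def2-TZVP on geometries from B3LYP-D3(BJ)/def2-SVP in the gas phase wherever nothing else is named, with each barrier counted from the separated molecules. With that settled, the calculation gives a barrier in electronic energy above the separated molecules at ωB97M-V/def2-TZVP//B3LYP-D3(BJ)/def2-SVP in the gas phase that comes to 14.6 kcal/mol.

Next, the starting point of the count. Two molecules meet here. What does the same saddle point look like from another zero? For it I find a barrier in electronic energy above the complex of the two partners at ωB97M-V/def2-TZVP//B3LYP-D3(BJ)/def2-SVP in the gas phase that comes to 18.2 kcal/mol.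

How far apart do the two zeros lie at the level of the geometries themselves? There, counted from the complex of the two partners the barrier in electronic energy at B3LYP-D3(BJ)/def2-SVP in the gas phase is 5.1 kcal/mol higher than counted from the separated molecules. One caution: in a basis of this size each partner borrows the other's basis functions once the two are close, which lowers the complex and the transition state by a few kcal/mol against the separated molecules (basis-set superposition).

Now I keep the geometries and change the level. Side by side, on the geometries optimised at B3LYP-D3(BJ)/def2-SVP, the saddle point's and those of the minima on both sides, the barrier in electronic energy above the separated molecules in the gas phase comes to 11.8 kcal/mol at B3LYP-D3(BJ)/def2-SVP, 14.4 kcal/mol at M06-2X/6-311+G(d,p), 15.1 kcal/mol at ωB97X-D/def2-SVP, 17.2 kcal/mol at ωB97X-D/def2-TZVP and 14.6 kcal/mol at ωB97M-V/def2-TZVP. As shifts against the geometry's own level, going from B3LYP-D3(BJ)/def2-SVP to M06-2X/6-311+G(d,p)//B3LYP-D3(BJ)/def2-SVP, in electronic energy in the gas phase, raises the barrier, counted from the separated molecules, by 2.6 kcal/mol. Likewise, going from B3LYP-D3(BJ)/def2-SVP to ωB97X-D/def2-SVP//B3LYP-D3(BJ)/def2-SVP, in electronic energy in the gas phase, raises the barrier, counted from the separated molecules, by 3.2 kcal/mol. With the other basis, going from B3LYP-D3(BJ)/def2-SVP to ωB97X-D/def2-TZVP//B3LYP-D3(BJ)/def2-SVP, in electronic energy in the gas phase, raises the barrier, counted from the separated molecules, by 5.4 kcal/mol.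

The medium comes at the end. What does a continuum around the molecules do to the barrier? For toluene, going from the gas phase to a conductor-like polarizable continuum model of toluene at B3LYP-D3(BJ)/def2-SVP, in electronic energy, moves the barrier, counted from the separated molecules, by 0.8 kcal/mol, which counts as about the same. In the second toluene model, going from the gas phase to the SMD (solvation model based on density) continuum model of toluene at B3LYP-D3(BJ)/def2-SVP, in electronic energy, moves the barrier, counted from the separated molecules, by 0.9 kcal/mol, which counts as about the same. For acetonitrile, going from the gas phase to a conductor-like polarizable continuum model of acetonitrile at B3LYP-D3(BJ)/def2-SVP, in electronic energy, raises the barrier, counted from the separated molecules, by 1.4 kcal/mol. In the other acetonitrile model, going from the gas phase to the SMD (solvation model based on density) continuum model of acetonitrile at B3LYP-D3(BJ)/def2-SVP, in electronic energy, moves the barrier, counted from the separated molecules, by 0.9 kcal/mol, which counts as about the same.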